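Start with what is drawn: `c1ccc(-[c:8]2nc[cH:6][n:4][n:7]2)cc1.C1CC1[C:3]#[CH:1]>>c1ccc(-[c:8]2nc[cH:6][cH:1][c:3]2C2CC2)cc1.[N:4]#[N:7]`. What sits on the reacting atoms? In the six-membered ring of `c1ccc(-[c:8]2nc[cH:6][n:4][n:7]2)cc1`, C8 carries a phenyl group and is bonded to N7, while C6 carries a hydrogen and is bonded to N4. N4 and N7 are neighbours in the ring. In `[CH:1]#[C:3]C1CC1`, C3 carries a cyclopropyl group and C1 carries a hydrogen. Which bonds have to change? C8-C3 and C6-C1 form, and C8-N7 and N4-C6 break. N4 and N7 leave as `N#N`, and the ring that remains is `c1ccc(-c2ncccc2C2CC2)cc1`, with the phenyl and cyclopropyl groups on neighbouring carbons.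

As drawn, from left to right, this step is a Diels-Alder reaction of a triazine or pyridazine with an alkyne in which dinitrogen leaves in the same kinetic step.

From the saddle point the path followed at this level leads down to the aromatic ring and N2 and passes the bicyclic adduct's geometry without stopping at a minimum.

What could one expect from the drawing alone? The forecaster reasoned that the phenyl group on C8 would leave the ring only moderately activated. It thought the cyclopropyl group on C3 too weak a donor to make the alkyne more than a sluggish partner. The forecaster expected the pull of the new nitrogen triple bond and the new ring to bring the barrier down. The forecaster reasoned that trading alkyne pi bonds and weak ring carbon-nitrogen bonds for the new ring and the nitrogen triple bond would make the step exothermic.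

How high is the climb, then? First the convention: unless something else is named, an energy here is an electronic energy at ωB97M-V/def2-TZVP on geometries from B3LYP-D3(BJ)/def2-SVP in the gas phase, and a barrier is counted from the separated molecules. The calculation finds a 23.0 kcal/mol barrier in electronic energy above the separated molecules at ωB97M-V/def2-TZVP//B3LYP-D3(BJ)/def2-SVP in the gas phase. The blind forecast of 26.0 kcal/mol for the barrier in electronic energy above the separated molecules at ωB97M-V/def2-TZVP//B3LYP-D3(BJ)/def2-SVP in the gas phase was 3.0 kcal/mol too high.

Does that number depend on the kind of energy? Zero-point energy is the first thing to ask about, and the computed climb stands at a 23.7 kcal/mol barrier in electronic energy with zero-point energy above the separated molecules at ωB97M-V/def2-TZVP//B3LYP-D3(BJ)/def2-SVP in the gas phase. Enthalpy comes next, with a 23.2 kcal/mol barrier in enthalpy above the separated molecules at ωB97M-V/def2-TZVP//B3LYP-D3(BJ)/def2-SVP in the gas phase. What does free energy do to the number? The saddle point then lies at a 36.9 kcal/mol barrier in free energy (harmonic, 1 atm) above the separated molecules at ωB97M-V/def2-TZVP//B3LYP-D3(BJ)/def2-SVP in the gas phase. Going from electronic energy to free energy (harmonic, 1 atm) at B3LYP-D3(BJ)/def2-SVP in the gas phase raises the barrier, counted from the separated molecules, by 13.9 kcal/mol.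

A free energy also asks how soft vibrations are handled. The treatment of low modes after Grimme places each vibration's entropy between that of a harmonic oscillator and that of a free rotor, closer to the rotor the softer the vibration, while zero-point energy and enthalpy stay harmonic. With it, the computed value is a 37.6 kcal/mol barrier in free energy (low modes after Grimme, 1 atm) above the separated molecules at ωB97M-V/def2-TZVP//B3LYP-D3(BJ)/def2-SVP in the gas phase.

What of the standard state? With the other standard state, the harmonic treatment gives a 35.0 kcal/mol barrier in free energy (harmonic, 1 M) above the separated molecules at ωB97M-V/def2-TZVP//B3LYP-D3(BJ)/def2-SVP in the gas phase. The low-mode treatment there gives a 35.7 kcal/mol barrier in free energy (low modes after Grimme, 1 M) above the separated molecules at ωB97M-V/def2-TZVP//B3LYP-D3(BJ)/def2-SVP in the gas phase.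

Now keep the geometries and change the level. The barrier in electronic energy above the separated molecules in the gas phase, always with the saddle point and the minima on both sides as optimised at B3LYP-D3(BJ)/def2-SVP, comes to 18.1 kcal/mol at B3LYP-D3(BJ)/def2-SVP, 28.1 kcal/mol at B3LYP/6-31G(d), 23.5 kcal/mol at M06-2X/def2-TZVP and 23.0 kcal/mol at ωB97M-V/def2-TZVP. How far does each stand from the level of the geometries? Set against B3LYP-D3(BJ)/def2-SVP, B3LYP/6-31G(d)//B3LYP-D3(BJ)/def2-SVP raises the barrier, counted from the separated molecules, by 10.0 kcal/mol, both in electronic energy in the gas phase. Set against B3LYP-D3(BJ)/def2-SVP, M06-2X/def2-TZVP//B3LYP-D3(BJ)/def2-SVP raises the barrier, counted from the separated molecules, by 5.4 kcal/mol, both in electronic energy in the gas phase.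

Two solvents remain to be tried, each in two continuum models. Going from the gas phase to a conductor-like polarizable continuum model of acetonitrile at B3LYP-D3(BJ)/def2-SVP, in electronic energy, moves the barrier, counted from the separated molecules, by 0.7 kcal/mol, which counts as about the same, and going from the gas phase to the SMD (solvation model based on density) continuum model of acetonitrile at B3LYP-D3(BJ)/def2-SVP, in electronic energy, raises the barrier, counted from the separated molecules, by 1.9 kcal/mol. For the other solvent, going from the gas phase to a conductor-like polarizable continuum model of toluene at B3LYP-D3(BJ)/def2-SVP, in electronic energy, moves the barrier, counted from the separated molecules, by 0.5 kcal/mol, which counts as about the same, and going from the gas phase to the SMD (solvation model based on density) continuum model of toluene at B3LYP-D3(BJ)/def2-SVP, in electronic energy, raises the barrier, counted from the separated molecules, by 2.4 kcal/mol.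

Where does the step lead? The path ends with a reaction energy in electronic energy between the minima at the two ends of the path at ωB97M-V/def2-TZVP//B3LYP-D3(BJ)/def2-SVP in the gas phase that comes to -92.7 kcal/mol. The geometry's own level has a reaction energy in electronic energy between the minima at the two ends of the path at B3LYP-D3(BJ)/def2-SVP in the gas phase that comes to -89.0 kcal/mol. The two sides show a reaction energy in electronic energy between the separate, relaxed molecules of the two sides at ωB97M-V/def2-TZVP//B3LYP-D3(BJ)/def2-SVP in the gas phase that comes to -96.2 kcal/mol. The blind forecast of -62.0 kcal/mol for the reaction energy in electronic energy between the separate, relaxed molecules of the two sides at ωB97M-V/def2-TZVP//B3LYP-D3(BJ)/def2-SVP in the gas phase was 34.2 kcal/mol too high.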